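Let's begin with what both reactions share. Each reactant carries the same four-membered ring, built from one oxygen and three carbons, and one of those carbons holds two methyl groups. We put the two reactions on the board side by side, the trifluoroacetyl member as `C[C:6]1(C)[O:2][CH:7]=[C:5]1C(=O)C(F)(F)F>>C[C:6](C)=[C:5](C(=O)C(F)(F)F)[CH:7]=[O:2]` and the 3-cyanophenyl member as `C[C:6]1(C)[O:2][CH:7]=[C:5]1c1cccc(C#N)c1>>C[C:6](C)=[C:5](c1cccc(C#N)c1)[CH:7]=[O:2]`.

Walking around the ring by its labels, we go from O2 to C7, on to C5, then to C6 and back to O2. The two methyl groups stay on C6, and C7 keeps its hydrogen. In the drawing, one bond breaks, O2-C6, and the ring opens. Around that break, O2-C7 rises to a double bond, C5-C6 rises to a double bond, and C7-C5 drops to a single bond.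

Now for the one thing we change, the group on C5: trifluoroacetyl in one reaction, 3-cyanophenyl in the other. C5 holds neither end of the breaking bond, but it is bonded directly to C6, so the group stands one atom away from that bond. C5 is also part of both C5-C6 and C7-C5. What does exchanging this group do to the barrier? How far has O2-C6 come at each transition state? And where does each step end?

Let's take the energies next, and the level is ωB97M-V/def2-TZVP//B3LYP-D3(BJ)/def2-SVP in the gas phase and the energies are given in electronic energy, unless something else is named; a barrier is counted from the reactant at its lowest located minimum. Turning to the barrier, going from the trifluoroacetyl member to the 3-cyanophenyl member raises the barrier in electronic energy above the reactant at its lowest located minimum at ωB97M-V/def2-TZVP//B3LYP-D3(BJ)/def2-SVP in the gas phase by 5.4 kcal/mol, from 22.4 kcal/mol to 27.8 kcal/mol.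

With those two barriers on the board, we look at each transition state in turn. The breaking bond is the one to ask about, and by bond order is meant the Wiberg bond order in the IAO basis, at B3LYP-D3(BJ)/def2-SVP. How far along is O2-C6 in each member? The share of its change in bond order that O2-C6 has made at the transition state of the trifluoroacetyl member, 64%, and that at the transition state of the 3-cyanophenyl member, 59%, are about the same.

Where does each saddle point stand on its path? The transition state of the trifluoroacetyl member is late, and the transition state of the 3-cyanophenyl member is central.

Then we follow each path down to its open-chain product. Where does the step end? In the calculation, the reaction energy in electronic energy between the reactant and the product, each at its lowest located minimum at ωB97M-V/def2-TZVP//B3LYP-D3(BJ)/def2-SVP in the gas phase for the 3-cyanophenyl member, -16.1 kcal/mol, is lower than that for the trifluoroacetyl member, -10.4 kcal/mol.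

We go back to the barriers for one more look: the barrier in electronic energy above the reactant at its lowest located minimum at B3LYP-D3(BJ)/def2-SVP in the gas phase for the trifluoroacetyl member, 18.9 kcal/mol, is lower than that for the 3-cyanophenyl member, 24.0 kcal/mol.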